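`[N-:2]=[N+:8]=[O:4].CC(C)C[CH:9]=[C:6](C)C`

Study notes, one step. On the alkene, C6 carries two methyl groups and C9 carries a hydrogen and an isobutyl group, and the double bond joins C6 to C9. In the other partner, N2 is the terminal nitrogen, N8 is the central nitrogen and O4 is the oxygen end. Drawn out in full: `[N-:2]=[N+:8]=[O:4].CC(C)C[CH:9]=[C:6](C)C>>CC(C)C[C@@H:9]1[O:4][N:8]=[N:2][C:6]1(C)C`. The step drawn here, read from left to right, is a 1,3-dipolar cycloaddition of nitrous oxide to an alkene. Two bonds form, N2-C6 and O4-C9. C9-C6 drops to a single bond. O4-N8 also drops to a single bond. The product holds a ring of five atoms.

The forecaster expected nitrous oxide to be a poor dipole and a reluctant partner. It reasoned that the electronegative oxygen holds both frontier orbitals low. It thought the dipole must bend from linearity at a cost paid before any bonding. The alkyl groups should make the alkene electron-rich and should help its occupied orbital reach the empty orbital of the dipole. It should stay a reluctant step even so. Two new sigma bonds in place of two pi bonds should pay off on the product side. The forecaster reasoned that the dipole gives up stabilization and that the weak nitrogen-oxygen single bond in the ring erodes the gain. The net result should still be downhill.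

Here the level is ωB97M-V/def2-TZVP//B3LYP-D3(BJ)/def2-SVP in the gas phase, energies are told in electronic energy and a barrier is measured from the separated molecules, save where something else is named. For the climb to the saddle point, the calculation has a 28.9 kcal/mol barrier at ωB97M-V/def2-TZVP//B3LYP-D3(BJ)/def2-SVP in the gas phase, in electronic energy, above the separated molecules. The blind forecast of 26.0 kcal/mol for the barrier in electronic energy above the separated molecules at ωB97M-V/def2-TZVP//B3LYP-D3(BJ)/def2-SVP in the gas phase proved 2.9 kcal/mol too low.

Now the kinds of energy, one at a time. Vibration at the zero point comes first, with a 30.0 kcal/mol barrier at ωB97M-V/def2-TZVP//B3LYP-D3(BJ)/def2-SVP in the gas phase, in electronic energy with zero-point energy, above the separated molecules. Thermal terms then bring a 29.2 kcal/mol barrier at ωB97M-V/def2-TZVP//B3LYP-D3(BJ)/def2-SVP in the gas phase, in enthalpy, above the separated molecules. The free energy of activation is the difference in Gibbs free energy between the saddle point and the separated reactants at a chosen temperature and standard state. The harmonic treatment gives a 41.5 kcal/mol barrier at ωB97M-V/def2-TZVP//B3LYP-D3(BJ)/def2-SVP in the gas phase, in free energy (harmonic, 1 atm), above the separated molecules. Grimme's handling of the low modes leaves a 41.6 kcal/mol barrier at ωB97M-V/def2-TZVP//B3LYP-D3(BJ)/def2-SVP in the gas phase, in free energy (low modes after Grimme, 1 atm), above the separated molecules. The other standard state brings a 39.7 kcal/mol barrier at ωB97M-V/def2-TZVP//B3LYP-D3(BJ)/def2-SVP in the gas phase, in free energy (harmonic, 1 M), above the separated molecules, alongside a 39.7 kcal/mol barrier at ωB97M-V/def2-TZVP//B3LYP-D3(BJ)/def2-SVP in the gas phase, in free energy (low modes after Grimme, 1 M), above the separated molecules.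

Turning to the level of theory, on the geometries optimised at B3LYP-D3(BJ)/def2-SVP, the saddle point's and those of the minima on both sides, the barrier in electronic energy above the separated molecules in the gas phase comes to 23.6 kcal/mol at B3LYP-D3(BJ)/def2-SVP, 27.8 kcal/mol at B3LYP/6-31G(d), 26.9 kcal/mol at B3LYP-D3(BJ)/def2-TZVP, 28.2 kcal/mol at ωB97X-D/def2-SVP and 28.9 kcal/mol at ωB97M-V/def2-TZVP. Shift by shift, with B3LYP-D3(BJ)/def2-SVP as the reference, B3LYP/6-31G(d)//B3LYP-D3(BJ)/def2-SVP gives a barrier, counted from the separated molecules, that is 4.2 kcal/mol higher, in electronic energy in the gas phase. Likewise, with B3LYP-D3(BJ)/def2-SVP as the reference, B3LYP-D3(BJ)/def2-TZVP//B3LYP-D3(BJ)/def2-SVP gives a barrier, counted from the separated molecules, that is 3.3 kcal/mol higher, in electronic energy in the gas phase. Also, with B3LYP-D3(BJ)/def2-SVP as the reference, ωB97X-D/def2-SVP//B3LYP-D3(BJ)/def2-SVP gives a barrier, counted from the separated molecules, that is 4.6 kcal/mol higher, in electronic energy in the gas phase.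

One variation remains, the surrounding medium. The barrier, counted from the separated molecules, moves by 0.1 kcal/mol on the way from the gas phase into a conductor-like polarizable continuum model of toluene, at B3LYP-D3(BJ)/def2-SVP, in electronic energy: the two values count as about the same, and the barrier, counted from the separated molecules, moves by 0.7 kcal/mol on the way from the gas phase into the SMD (solvation model based on density) continuum model of toluene, at B3LYP-D3(BJ)/def2-SVP, in electronic energy: the two values count as about the same. Switching the continuum again, the barrier, counted from the separated molecules, moves by 0.3 kcal/mol on the way from the gas phase into a conductor-like polarizable continuum model of acetonitrile, at B3LYP-D3(BJ)/def2-SVP, in electronic energy: the two values count as about the same, and the barrier, counted from the separated molecules, falls by 1.5 kcal/mol on the way from the gas phase into the SMD (solvation model based on density) continuum model of acetonitrile, at B3LYP-D3(BJ)/def2-SVP, in electronic energy.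

The path closes with a -10.2 kcal/mol reaction energy at ωB97M-V/def2-TZVP//B3LYP-D3(BJ)/def2-SVP in the gas phase, in electronic energy, between the minima at the two ends of the path. The geometry's own method reports a -3.5 kcal/mol reaction energy at B3LYP-D3(BJ)/def2-SVP in the gas phase, in electronic energy, between the minima at the two ends of the path. The separate molecules give a -13.8 kcal/mol reaction energy at ωB97M-V/def2-TZVP//B3LYP-D3(BJ)/def2-SVP in the gas phase, in electronic energy, between the separate, relaxed molecules of the two sides. The blind forecast of -9.0 kcal/mol for the reaction energy in electronic energy between the separate, relaxed molecules of the two sides at ωB97M-V/def2-TZVP//B3LYP-D3(BJ)/def2-SVP in the gas phase proved 4.8 kcal/mol too high.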